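How high is the climb between the substrate and the trifluoromethyl radical?

The step as drawn is `C(/OC)(C([C:3](=[CH2:8])[C@@H](C)C(C)=O)=O)=C\C(OC)=O.[C:1](F)(F)F>>O(C)C(/C=C(\C([C:3]([C@H](C(C)=O)C)[CH2:8][C:1](F)(F)F)=O)OC)=O`.

In kind, the step is an attack of a carbon radical at the methylene carbon of an alkene that bears a carbonyl group.

Start with what the drawings show. One bond forms, C8-C1, and no bond breaks. C8 is the methylene carbon of the substrate and carries two hydrogens, while C1 is the radical carbon and carries three fluorines on both sides of the arrow. C8-C3 becomes a single bond, and the drawn product has its unpaired electron on C3.

Next, the neighbours of the reacting atoms. C3 bears a ketone carbonyl, which leads on to a carbon with a methoxy group and then a carbon-carbon double bond capped by a methyl ester. The other neighbour of C3 is a stereocentre with a methyl group and a second ketone carbonyl. C8 has no such groups of its own.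

Two questions about geometry come before any energy. How far apart are C8 and C1 at the saddle point, and what has happened to C8-C3 there?

The optimised saddle point has a C8-C1 distance of 2.43 Å at the saddle, beside C8-C3 at 1.35 Å in the transition structure. The substrate side of the step has C8-C3 of length 1.33 Å at the reactant end. In the product we find C8-C1 measuring 1.53 Å in the path's last minimum and C8-C3 measuring 1.49 Å at the product end.

Now for the height of the climb and the place where the step finishes. Here, counting starts at the complex of both partners, in gas-phase free energy (298 K and 1 atm, Grimme's treatment of low modes).

A neural network potential named OrbMol v2 supplied both energies and geometries.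

The two partners face a barrier of 2.8 kcal/mol. A single arrangement and conformer of the partners was followed, and a lower one may exist.

The balance of the step is a reaction energy that comes to -36.8 kcal/mol between the minima at either end. The potential mimics ωB97M-V in def2-TZVPD.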